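Which bonds change, and between which atoms, in the step `O=c1o[c:4](C(F)(F)F)[cH:7][cH:6][cH:5]1.CC(=O)[C:1]#[CH:8]>>CC(=O)[C:1]1=[CH:8][C@@:4]2(C(F)(F)F)OC(=O)[C@@H:5]1[CH:6]=[CH:7]2`?

The step drawn here, read from left to right, is a Diels-Alder reaction of a 2-pyrone with an alkyne.

Two bonds have to be made, C5-C1 and C4-C8, and no bond has to be broken outright. The pyrone is a six-membered ring of five carbon atoms and one oxygen atom, and it contains a lactone: the ring oxygen is joined on one side to the carbonyl carbon and on the other to C4, and the carbonyl carbon is joined to C5. Between C4 and C5 lie C7 and C6. The ring is drawn with double bonds at C7-C4 and C5-C6 and a single bond at C6-C7, so C4, C7, C6 and C5 make up the diene, with C4 and C5 as its ends. C4 bears the trifluoromethyl group and carries no hydrogen, while C5, C6 and C7 bear one hydrogen each. In the alkyne, C1 bears the acetyl group, C8 bears a hydrogen, and a triple bond joins the two.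

C5-C1 forms between the diene end next to the carbonyl carbon and the alkyne carbon with the acetyl group. C4-C8 forms between the diene end with the trifluoromethyl group and the alkyne carbon with the hydrogen. C7-C4 drops to a single bond. C5-C6 drops to a single bond. C6-C7 rises to a double bond. C1-C8 drops to a double bond.

The product contains a new six-membered ring of carbon atoms, C4, C8, C1, C5, C6 and C7, and the lactone unit of ring oxygen and carbonyl carbon bridges C4 and C5. C4 now bears the trifluoromethyl group, the ring oxygen, C7 and C8, and C5 bears its hydrogen, the carbonyl carbon, C6 and C1.

Both barriers count from the separated molecules, at B3LYP-D3(BJ)/def2-SVP, with geometries and harmonic frequencies of that level, as ideal gases at 298.15 K and 1 atm each; in this class two molecules meet at the saddle point.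

The Gibbs free energy of activation is the electronic barrier plus the changes in zero-point energy and thermal enthalpy, plus the entropy term, which is minus the temperature times the change in entropy.

A correction of +14.1 kcal/mol leads from 13.3 kcal/mol in electronic energy to 27.4 kcal/mol in free energy.

By itself the entropy term is +13.9 kcal/mol: two molecules that moved freely are one unit at the saddle point, and that motion is now vibration.

Over 157 counted reactions of the class: a median of +13.5 kcal/mol, +12.4 kcal/mol to +14.8 kcal/mol for four in five; here it lies inside that range.

What to try on a further reaction of the class: add 13.5 kcal/mol, allow a margin of 1.3 kcal/mol; at least four cases in five stayed inside that.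

Here: 26.8 kcal/mol by the sum, 27.4 kcal/mol by the calculation: 0.6 kcal/mol apart, inside the margin.

How often such an estimate holds was counted on some computed cases of the class; for further cases it may hold less often.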